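How high is the barrier of this step, when one saddle point can be quoted as several numbers?

Look at the drawing before anything else. In `[CH:5]#[N+:2][CH2-:1]` the methylene end C1 carries the negative charge and is bonded to the positive nitrogen N2, whose other neighbour is C5, a carbon with one hydrogen. In `[CH2:4]=[CH:6]SC` the methylthio group sits on C6, and C4 is the terminal methylene carbon.

As drawn, from left to right, this step is a 1,3-dipolar cycloaddition of a nitrile ylide to an alkene.

The new bonds C5-C6 and C1-C4 form, C6-C4 drops to a single bond and C5-N2 drops to a double bond, so a five-membered ring closes with the methylthio group on C6.

From these structures the forecaster reasoned that two new single bonds would be bought for only one pi bond of the alkene and one pi unit of the dipole. The forecaster thought the dipole unusually high in energy, so it expected a very exothermic step. The forecaster reasoned that both partners were electron-rich and that this pairing would be slightly less well matched than one with an electron-poor alkene. The forecaster concluded that the great reactivity of the dipole would still keep the barrier low.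

You need one convention before any number: unless something else is named, an energy here is an electronic energy at ωB97M-V/def2-TZVP on geometries from B3LYP-D3(BJ)/def2-SVP in the gas phase, and a barrier is counted from the separated molecules. On that footing, the saddle point stands at a 9.9 kcal/mol barrier in electronic energy above the separated molecules at ωB97M-V/def2-TZVP//B3LYP-D3(BJ)/def2-SVP in the gas phase.

The blind forecast of 7.0 kcal/mol for the barrier in electronic energy above the separated molecules at ωB97M-V/def2-TZVP//B3LYP-D3(BJ)/def2-SVP in the gas phase came out 2.9 kcal/mol too low.

The reaction as a whole comes to a -75.2 kcal/mol reaction energy in electronic energy between the separate, relaxed molecules of the two sides at ωB97M-V/def2-TZVP//B3LYP-D3(BJ)/def2-SVP in the gas phase.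

The blind forecast of -57.0 kcal/mol for the reaction energy in electronic energy between the separate, relaxed molecules of the two sides at ωB97M-V/def2-TZVP//B3LYP-D3(BJ)/def2-SVP in the gas phase came out 18.2 kcal/mol too high.

Now let us return to the saddle point and walk through the kinds of energy, one at a time. Zero-point energy comes in with an 11.2 kcal/mol barrier in electronic energy with zero-point energy above the separated molecules at ωB97M-V/def2-TZVP//B3LYP-D3(BJ)/def2-SVP in the gas phase. The next kind along gives a 10.6 kcal/mol barrier in enthalpy above the separated molecules at ωB97M-V/def2-TZVP//B3LYP-D3(BJ)/def2-SVP in the gas phase.

The free energy of activation is the free-energy difference between the saddle point and the starting molecules, the quantity that enters the rate of a step.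

The harmonic treatment gives a 22.3 kcal/mol barrier in free energy (harmonic, 1 atm) above the separated molecules at ωB97M-V/def2-TZVP//B3LYP-D3(BJ)/def2-SVP in the gas phase. Treating the low modes after Grimme gives a 22.9 kcal/mol barrier in free energy (low modes after Grimme, 1 atm) above the separated molecules at ωB97M-V/def2-TZVP//B3LYP-D3(BJ)/def2-SVP in the gas phase. The other standard state, taken with the harmonic treatment, gives a 20.4 kcal/mol barrier in free energy (harmonic, 1 M) above the separated molecules at ωB97M-V/def2-TZVP//B3LYP-D3(BJ)/def2-SVP in the gas phase. Finally, that same standard state with the low modes after Grimme gives a 21.0 kcal/mol barrier in free energy (low modes after Grimme, 1 M) above the separated molecules at ωB97M-V/def2-TZVP//B3LYP-D3(BJ)/def2-SVP in the gas phase.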